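Notes to self on this one. Reactant end of the path: the two partners, each still as drawn.

`C1CC1[C:3]#[N+:4][O-:8].CN(C)C(=O)[C:1]#[N:6]>>CN(C)C(=O)[c:1]1[o:8][n:4][c:3](C2CC2)[n:6]1`

Take the left partner. A cyclopropyl ring hangs on C3, C3 is triple-bonded to N4, and N4 carries the formal plus charge and a single bond to O8, which carries the formal minus charge. The right partner has a dimethylamide group whose carbonyl carbon is joined to C1, and C1 is triple-bonded to N6.

Now the right-hand side. The product carries a five-membered ring. Going round it: C1, O8, N4, C3, N6, then back to C1. The cyclopropyl ring stays on C3 and the dimethylamide group stays on C1, and the product is drawn with no formal charges. Two bonds form, C3-N6 and O8-C1, and each ties an atom of one partner to an atom of the other.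

Counting neighbours helps me here. C3 goes from two bonded neighbours to three: the cyclopropyl carbon, N4 and N6. C1 also goes from two to three: the carbonyl carbon, N6 and O8. O8 goes from one neighbour to two, N4 and C1, and N6 goes from one to two, C1 and C3. N4 keeps its two neighbours, C3 and O8.

The step drawn here, read from left to right, is a 1,3-dipolar cycloaddition of a nitrile oxide to a cyano group.

Conventions for these notes: unless something else is named, an energy here is an electronic energy at B3LYP-D3(BJ)/def2-SVP in the gas phase and a barrier is counted from the complex of the two partners. Charges are IAO charges and bond orders are Wiberg bond orders in the IAO basis.

Along the path the bonds change in one stage.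

On the way up, the atom pairs to look at are C3 with N6 and O8 with C1. 24% of the way along the stretch of the path in which the bonds change, the electronic energy at B3LYP-D3(BJ)/def2-SVP in the gas phase lies 16.3 kcal/mol above the complex of the two partners; C3-N6 measures 2.12 Å (bond order 0.22), O8-C1 measures 2.28 Å (0.16).

Where does the transition state lie? The transition state comes at 34% of the stretch of the path in which the bonds change.

How high does it stand? The climb comes out as a barrier of 17.4 kcal/mol above the complex of the two partners, in electronic energy at B3LYP-D3(BJ)/def2-SVP in the gas phase. Beside it stands a barrier of 18.9 kcal/mol above the complex of the two partners, in electronic energy at ωB97M-V/def2-TZVP//B3LYP-D3(BJ)/def2-SVP in the gas phase.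

How far have the two forming bonds got at the transition state? At the transition state the two forming bonds stand, on average, at 24% of their change in bond order; under 40% counts as early and over 60% as late, so it is early; the per cent of the stretch measures something else, the place on the way.

Now C3-N6 and O8-C1 once more, on the product side of the transition state. 74% of the way along the stretch of the path in which the bonds change, the electronic energy at B3LYP-D3(BJ)/def2-SVP in the gas phase lies 9.8 kcal/mol below the complex of the two partners; C3-N6 measures 1.52 Å (bond order 0.99), O8-C1 measures 1.80 Å (0.69).

From the point at 74% of that stretch the energy has 34.4 kcal/mol yet to fall to the minimum at the product end of the path. The step has a -44.2 kcal/mol reaction energy between the minima at the two ends of the path, in electronic energy at B3LYP-D3(BJ)/def2-SVP in the gas phase.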